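Groups at the reacting atoms, straight from the drawing `COC(=O)C[C:2]#[N+:5][S-:8].C[C:6]#[C:7]C=O>>COC(=O)C[c:2]1[n:5][s:8][c:7](C=O)[c:6]1C`: C2 carries a methylene group, which in turn carries a methyl ester group, C6 carries a methyl group, C7 carries an aldehyde group, and S8 carries no group at all. As drawn, from left to right, this step is a 1,3-dipolar cycloaddition of a nitrile sulfide to an alkyne.

The nitrile sulfide is `COC(=O)C[C:2]#[N+:5][S-:8]`: C2, N5 and S8 make a chain, with C2-N5 drawn as a triple bond, a formal plus on N5 and a formal minus on S8. The ester carbon stands two bonds from C2. The alkyne is `C[C:6]#[C:7]C=O`, with C6-C7 as its triple bond and two different ends; the aldehyde carbon is bonded directly to C7. The pairing is C2 with C6 and S8 with C7, and C2-C6 and S8-C7 are the two bonds that form. The product `COC(=O)C[c:2]1[n:5][s:8][c:7](C=O)[c:6]1C` has a five-membered ring running C2, N5, S8, C7, C6. C2-N5 is triple on the left and a ring bond on the right, and C6-C7 is triple on the left and a ring bond on the right. The product carries no formal charges on N5 or S8.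

The zero of every barrier is the separated molecules; every barrier here is an electronic energy at B3LYP-D3(BJ)/def2-SVP; the geometries are those optimised in the gas phase, and a solvent model enters by single-point energies on them. The barrier of this step is 4.4 kcal/mol in the gas phase, 8.4 kcal/mol in a conductor-like polarizable continuum model of acetonitrile; the shift with the change of medium is +4.0 kcal/mol. In the class as counted, 413 steps, the shifts centre on a median of +2.5 kcal/mol, with eight of ten inside +1.9 kcal/mol to +3.8 kcal/mol; this step, itself counted, lies above that span. Where a further step of this class comes in, the barrier in the conductor-like model of acetonitrile is estimated as the one in the gas phase plus 2.5 kcal/mol; that estimate has a margin of 1.3 kcal/mol (so far does the span reach from its median); the margin tells how well the one medium's barrier can stand in for the other's, nothing on the continuum model's accuracy; the margin of this class is larger than half of its median shift (1.3 kcal/mol against 2.5 kcal/mol): in eight of ten counted steps the barrier shifts the same way, by +1.9 kcal/mol at one end and +3.8 kcal/mol at the other. With this step's own numbers the rule reads 4.4 kcal/mol plus 2.5 kcal/mol, or 6.9 kcal/mol, and the calculation in the conductor-like model of acetonitrile has 8.4 kcal/mol, a distance of 1.5 kcal/mol, outside the margin; with nothing added the gap would be 4.0 kcal/mol.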